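The ring of `[O:9]=[C:3]1[O:4][C:10](c2ccc(F)cc2)=[C:8](F)[C:7]1=[O:1]` holds five atoms: C3, O4, C10, C8 and C7. C3 and C7 each carry a carbonyl oxygen, C8 carries a fluorine, and C10 carries the 4-fluorophenyl group. The second member, `[O:9]=[C:3]1[O:4][C:10](OC(F)(F)F)=[C:8](F)[C:7]1=[O:1]`, has the trifluoromethoxy group on C10 and is otherwise the same. The reaction of the 4-fluorophenyl member is drawn as `Fc1ccc([C:10]2=[C:8](F)[C:7](=[O:1])[C:3](=[O:9])[O:4]2)cc1>>[O+:9]#[C-:3].Fc1ccc([C:10](=[O:4])[C:8](F)=[C:7]=[O:1])cc1`. O4-C3 and C3-C7 both break, and C3 leaves with O9 as carbon monoxide. O4-C10 rises to a double bond, C8-C10 drops to a single bond, C7-C8 rises to a double bond, and C3-O9 rises to a triple bond. The changed group thus stands on C10, an atom that neither gains nor loses a neighbour, and C10 is bound directly to O4, which loses C3.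

The forecaster reasoned from the structures that C10 and O4 would carry positive character at the saddle point. An aryl ring should spread that charge through its pi system. The forecaster judged that the three fluorines would make the oxygen of the trifluoromethoxy group a poor donor. That group should also pull on C10 by induction and destabilize the charge there. The forecaster expected the 4-fluorophenyl member to have the lower barrier, and it guessed a definite gap between the two members.

Here the level is ωB97M-V/def2-TZVP//B3LYP-D3(BJ)/def2-SVP in the gas phase, energies are told in electronic energy and a barrier is measured from the reactant at its lowest located minimum, save where something else is named. The blind forecast that the 4-fluorophenyl member would have the lower barrier does not hold: the barrier in electronic energy above the reactant at its lowest located minimum at ωB97M-V/def2-TZVP//B3LYP-D3(BJ)/def2-SVP in the gas phase for the 4-fluorophenyl member, 33.2 kcal/mol, is higher than that for the trifluoromethoxy member, 17.6 kcal/mol. On the size of the gap, the blind forecast of 3.0 kcal/mol for the gap by which the 4-fluorophenyl member would lie below the other, both barriers taken in electronic energy above the reactant at its lowest located minimum at ωB97M-V/def2-TZVP//B3LYP-D3(BJ)/def2-SVP in the gas phase, came out 18.6 kcal/mol too large. In the calculation, the barrier in electronic energy above the reactant at its lowest located minimum at ωB97M-V/def2-TZVP//B3LYP-D3(BJ)/def2-SVP in the gas phase of the trifluoromethoxy member lies 15.6 kcal/mol below that of the 4-fluorophenyl member.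

What do the two transition states show? In what comes now, the bond orders are of Wiberg's kind, in the IAO basis, at B3LYP-D3(BJ)/def2-SVP. The transition state is late in both members. The bond to ask about at this point is O4-C3, at the atom bound to C10. For this bond, the share of its change in bond order that O4-C3 has made at the transition state of the 4-fluorophenyl member, 85%, and that at the transition state of the trifluoromethoxy member, 85%, are about the same. The other breaking bond joins C3 to C7, and C7 is bound to C8, the ring neighbour of C10. For C3-C7, the share of its change in bond order that C3-C7 has made at the transition state of the trifluoromethoxy member, 53%, is smaller than that at the transition state of the 4-fluorophenyl member, 73%. Within the trifluoromethoxy member, at the transition state of the trifluoromethoxy member, O4-C3 is further along than C3-C7. Across the two breaking bonds, the mean share of their change in bond order that the two breaking bonds have made at the transition state of the 4-fluorophenyl member, 79%, is larger than that at the transition state of the trifluoromethoxy member, 69%. The evenness of the two changes has its own measure, and the synchronicity at the transition state of the 4-fluorophenyl member, 0.92, is larger than that at the transition state of the trifluoromethoxy member, 0.77.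

Where does each step end? Both members give carbon monoxide, `[C-]#[O+]`, and an open chain: `[O:1]=[C:7]=[C:8](F)[C:10](=[O:4])c1ccc(F)cc1` for the 4-fluorophenyl member and `[O:1]=[C:7]=[C:8](F)[C:10](=[O:4])OC(F)(F)F` for the trifluoromethoxy member. In each chain C10 bears O4 as a carbonyl group and C7 ends as a ketene carbon. Comparing the two ends of each step, the reaction energy in electronic energy between the separate, relaxed molecules of the two sides at ωB97M-V/def2-TZVP//B3LYP-D3(BJ)/def2-SVP in the gas phase for the trifluoromethoxy member, 6.1 kcal/mol, is lower than that for the 4-fluorophenyl member, 23.2 kcal/mol. At the level of the geometries, the barrier in electronic energy above the reactant at its lowest located minimum at B3LYP-D3(BJ)/def2-SVP in the gas phase for the 4-fluorophenyl member, 35.9 kcal/mol, is higher than that for the trifluoromethoxy member, 19.1 kcal/mol.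

Does the progress of C3-C7 at the transition state go along with the barrier in this pair?

In this pair the lower barrier in electronic energy above the reactant at its lowest located minimum at ωB97M-V/def2-TZVP//B3LYP-D3(BJ)/def2-SVP in the gas phase goes with the smaller share of its change in bond order that C3-C7 has made at the transition state.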